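Bonds to make and bonds to alter, named by their atom labels, can all be read off the drawn reaction: `CC[C:6]#[N+:1][O-:2].O=C1C=C(Br)C(=O)[CH:8]=[CH:3]1>>CC[C:6]1=[N:1][O:2][C@H:8]2C(=O)C(Br)=CC(=O)[C@@H:3]12`. As drawn, from left to right, this step is a 1,3-dipolar cycloaddition of a nitrile oxide to an alkene.

Two bonds have to be made: C6-C3 and O2-C8. To make room for them, C6-N1, a triple bond in the starting material, drops to a double bond, and C3-C8 drops to a single bond.

The nitrile oxide, `CC[C:6]#[N+:1][O-:2]`, is propionitrile oxide. It has an ethyl group on C6, then N1 with a formal positive charge, then O2 with a formal negative charge. The second molecule, `O=C1[CH:3]=[CH:8]C(=O)C(Br)=C1`, is a bromobenzoquinone: a ring of six carbons with two ketone carbonyls opposite each other and two ring double bonds. One of these double bonds carries the bromine at one end and a hydrogen at the other. The other is C3-C8, the one that reacts. C3 and C8 each bear one hydrogen, and each is bonded to a carbonyl carbon. The carbonyl beside C8 has the bromine-bearing carbon as its other ring neighbour, while the carbonyl beside C3 has a hydrogen-bearing ring carbon there. So the two alkene ends differ in where they stand relative to the bromine, and O2 goes to C8 while C6 goes to C3.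

New in the product is a five-membered isoxazoline ring, fused to the six-membered ring along C3-C8. C8 now bears O2 and C3 bears C6, each keeping its hydrogen, and both are drawn as stereocentres. The formal charges on N1 and O2 are gone. The bromine-bearing double bond and both carbonyls stand as they were.

Barriers from the complex of the two partners, in electronic energy, in the gas phase, on geometries optimised at B3LYP-D3(BJ)/def2-SVP. Counted from the separated molecules this step's barrier at M06-2X/def2-TZVP is 10.4 kcal/mol: the two first bind to a complex 8.8 kcal/mol below them, and it is from that complex that the climb to the saddle point starts; so the barriers here count from it. Between M06-2X/def2-TZVP and ωB97M-V/def2-TZVP this step's barrier moves by -3.6 kcal/mol: from 19.2 kcal/mol to 15.6 kcal/mol. The class's own record, 1,474 steps computed alike: a median move of -2.7 kcal/mol, eight of ten from -3.3 kcal/mol to -1.8 kcal/mol: this step lies under the lower end of that span. What to allow for on a next step of this class computed alike: 0.9 kcal/mol around the barrier at M06-2X/def2-TZVP with the class's median added, as in eight of ten or more of these steps. On this step itself 19.2 kcal/mol with the median added gives 16.5 kcal/mol, 0.9 kcal/mol from the 15.6 kcal/mol at ωB97M-V/def2-TZVP: within that allowance; that allowance is the span's longer side: a step can lie beyond the nearer end of the span and within the allowance; taken as it is, the barrier at M06-2X/def2-TZVP misses that at ωB97M-V/def2-TZVP by 3.6 kcal/mol; this step is itself among the 1,474 steps counted.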